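`C[C:2]1=[N+:9]([O-:1])CCC1.C[C:6](C=O)=[CH2:8]`

Let us start with what has to be made: C2-C8 and O1-C6 are the two bonds that form, and the reaction as drawn is `C[C:2]1=[N+:9]([O-:1])CCC1.C[C:6](C=O)=[CH2:8]>>C[C@:2]12CCC[N:9]1[O:1][C@:6](C)(C=O)[CH2:8]2`.

The step drawn here, read from left to right, is a 1,3-dipolar cycloaddition of a nitrone to an alkene.

Now we read the left side of the board. The nitrone `C[C:2]1=[N+:9]([O-:1])CCC1` is drawn as a five-membered ring with a methyl group on one ring carbon. That methyl group stands on C2, and C2 is joined by a double bond to N9, which carries the formal positive charge. N9 also holds O1, which carries the formal negative charge. The alkene `[CH2:8]=[C:6](C)C=O` has a methylene end, C8, joined by a double bond to C6, and C6 carries a methyl group and the formyl group.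

So C8 has to find C2, and C6 has to find O1. C2-N9 drops to a single bond. C8-C6 drops to a single bond. O1 stays on N9, and a second ring closes. The product `C[C@:2]12CCC[N:9]1[O:1][C@:6](C)(C=O)[CH2:8]2` is drawn with two five-membered rings sharing one bond. C2 and C6 each keep their methyl group, and C6 keeps the formyl group as well.

The drawing leaves two matters open, and we take each one up when the path reaches it. The transition state that we follow is exo, with formyl as the reference group, and s-cis at the carbonyl group on C6.

We fix our terms on the corner of the board. The setting, unless another is named: electronic energy, B3LYP-D3(BJ)/def2-SVP, the gas phase, with a barrier measured from the complex of the two partners. By bond order is meant the Wiberg bond order in the IAO basis, by charge the IAO charge.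

Now we mark C2-C8 and O1-C6 and walk along the path: 4% into the stretch of the path in which the bonds change, the electronic energy at B3LYP-D3(BJ)/def2-SVP in the gas phase stands at 7.4 kcal/mol above the complex of the two partners; C2-C8 is 2.63 Å long (bond order 0.07), O1-C6 is 2.63 Å long (0.05).

Where on the path does the transition state lie? The transition state comes at 46% of the stretch of the path in which the bonds change. There we read C2-C8 and O1-C6 again: 46% into the stretch of the path in which the bonds change, the electronic energy at B3LYP-D3(BJ)/def2-SVP in the gas phase stands at 17.7 kcal/mol above the complex of the two partners; C2-C8 is 2.00 Å long (bond order 0.50), O1-C6 is 2.27 Å long (0.27).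

For the climb to this saddle point we write down a 17.7 kcal/mol barrier at B3LYP-D3(BJ)/def2-SVP in the gas phase, in electronic energy, above the complex of the two partners. Right next to it on the board goes a 22.1 kcal/mol barrier at ωB97M-V/def2-TZVP//B3LYP-D3(BJ)/def2-SVP in the gas phase, in electronic energy, above the complex of the two partners.

The path runs in one stage.

How far have the two forming bonds come at the transition state? The two forming bonds have made 40% of their change in bond order at the transition state, on average: by that measure (under 40% early, over 60% late) it is central; where it lies on the way, in per cent of the stretch, is another measure.

Do C2-C8 and O1-C6 change together, or one after the other? Along the path O1-C6 lags behind C2-C8. We can put a place on each of them: C2-C8 reaches half of its change at 45% of the stretch of the path in which the bonds change, and O1-C6 reaches half of its change at 67% of that stretch.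

The path goes on beyond the point at 46% of the stretch of the path in which the bonds change: the energy there is still 26.7 kcal/mol above the minimum at the product end of the path. For the step as a whole the calculation gives a -9.0 kcal/mol reaction energy at B3LYP-D3(BJ)/def2-SVP in the gas phase, in electronic energy, between the minima at the two ends of the path.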